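Bonds to make and break in `C/[N+:6]([CH2-:7])=[CH:4]/C#N.C[Se][CH:1]=[CH2:5]>>C[Se][C@H:1]1[CH2:7][N:6](C)[C@@H:4](C#N)[CH2:5]1`: C4-C5 and C7-C1 are the two new bonds, and the drawing breaks none outright. As drawn, from left to right, this step is a 1,3-dipolar cycloaddition of an azomethine ylide to an alkene.

Notes to self, left side of the arrow. The ylide `[CH2-:7]/[N+:6](C)=[CH:4]\C#N` is a three-atom chain of C7, N6 and C4. C7 is a methylene end with the formal negative charge. N6 carries the formal positive charge and a methyl group, and it is double-bonded to C4. C4 has one hydrogen and the cyano group. The alkene `[CH2:5]=[CH:1][Se]C` has C1 and C5 as its double-bond carbons: C1 has one hydrogen and the methylseleno group, attached through selenium, and C5 is a methylene end.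

Right side: `C[Se][C@@H:1]1[CH2:5][C@H:4](C#N)[N:6](C)[CH2:7]1` is one saturated five-membered ring with a single nitrogen. C5, a methylene, is the ring atom between C4 and C1, and C7, also a methylene, lies between C1 and N6. C5-C1 drops to a single bond. The ylide's carbon-nitrogen double bond is a single bond on this side, and both formal charges are gone. N6 is a neutral nitrogen with three carbon neighbours. The drawing fixes the configuration at C1 and C4, each a ring carbon with one hydrogen.

The comparison is of electronic energies in the gas phase; both levels are run on one set of geometries, from B3LYP-D3(BJ)/def2-SVP; reaction energies are differences between the separate, relaxed molecules of the two sides. This step's reaction energy reads -55.9 kcal/mol at B3LYP-D3(BJ)/def2-SVP and -62.7 kcal/mol at ωB97M-V/def2-TZVP; that is a shift of -6.8 kcal/mol. Among the 449 steps counted for this class, the shift has a median of -6.9 kcal/mol, eight of ten from -8.5 kcal/mol to -5.0 kcal/mol; this step is among those counted and lies inside that span. With a further step of this class in hand, the reaction energy at ωB97M-V/def2-TZVP is estimated as the one at B3LYP-D3(BJ)/def2-SVP less 6.9 kcal/mol, give or take 1.9 kcal/mol, as far as that span reaches from the median; that margin is on the change of level alone. Worked on this step, -55.9 kcal/mol less 6.9 kcal/mol makes -62.8 kcal/mol; the calculation at ωB97M-V/def2-TZVP has -62.7 kcal/mol, a gap of 0.1 kcal/mol, inside the margin.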